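One molecule is a vinyl ketone whose carbonyl carbon carries a furan ring; the other is a five-membered cyclic enol ether, a dihydrofuran. The whole change, with labels, is `c1coc([C:9]([CH:5]=[CH2:8])=[O:4])c1.C1C[CH:1]=[CH:2]O1>>c1coc([C:9]2=[CH:5][CH2:8][C@@H:2]3OCC[C@@H:1]3[O:4]2)c1`. Two bonds form, C8-C2 and O4-C1, and a six-membered ring with one oxygen closes onto the dihydrofuran ring.

The reacting atoms make a ring of six at the exo transition state, and at the reactant end of the path the two partners lie side by side in one complex.

Reactant end of the path, transition state, product end: in that order, the labelled atoms' IAO charges, at B3LYP-D3(BJ)/def2-SVP, in e: C8 -0.21, -0.21, -0.25; C5 -0.19, -0.22, -0.21; C9 0.34, 0.25, 0.18; O4 -0.44, -0.46, -0.37; C2 0.06, 0.04, 0.08; C1 -0.24, -0.05, 0.08.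

C1 is the alkene carbon of the dihydrofuran that stands one position away from the ring oxygen, next to a methylene group. By the calculation, among the labelled atoms C1 has become more positive by 0.19 e on the way to the transition state, more than any other.

About half of the shift in charge on the labelled atoms is done by the transition state.

Once more in the order reactant end of the path, transition state, product end, the bonds that change have these Wiberg orders (IAO basis, at B3LYP-D3(BJ)/def2-SVP): C8-C2 0.00, 0.43, 0.98; O4-C1 0.01, 0.33, 0.92; C5-C9 1.03, 1.32, 1.72; C8-C5 1.90, 1.43, 1.03; C9-O4 1.73, 1.41, 1.02; C2-C1 1.80, 1.38, 0.96.

A synchronicity of 1 would mean that the bonds that form or break (C8-C2 and O4-C1) have all gone through the same share of their change in bond order at the transition state; it is 0.89, and the bonds that only change their order are not counted in it.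

C8 is the methylene end of the vinyl group, and C2 is the alkene carbon bonded to the ring oxygen of the dihydrofuran. In the mode that belongs to the single imaginary frequency of 556i cm-1 at the transition state, C8-C2 has the largest share of the stretching of the two forming bonds: 67%.

Two of the changing bonds end at C1: the new bond to the carbonyl oxygen O4 and the former double bond of the enol ether. Reactant end of the path, transition state, product end: in that order, the sum of the Wiberg orders of the changing bonds that end at one atom: C1 (O4-C1 and C2-C1): 1.81, 1.71, 1.88, the transition state's the lowest of the three.

For the ring closure between the furyl vinyl ketone and the dihydrofuran the computed result is a barrier of 24.9 kcal/mol in electronic energy above the separated molecules at ωB97M-V/def2-TZVP//B3LYP-D3(BJ)/def2-SVP in the gas phase.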